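`O=C(C(F)(F)F)[C:7]#[N+:1][S-:4].C[C:8](C)=[N:2]CC#N`

Notes to self on one saddle point and the several numbers that all count as its barrier.

Start with what sits where. In the first partner, C7 carries a carbonyl group, and that carbonyl carbon bears a trifluoromethyl group. C7 is triple-bonded to N1, and N1 is bonded to S4, with a formal plus charge on N1 and a formal minus charge on S4. In the second partner, C8 carries two methyl groups and is double-bonded to N2, and N2 carries a methylene group with a cyano group on it. The step as drawn:

`O=C(C(F)(F)F)[C:7]#[N+:1][S-:4].C[C:8](C)=[N:2]CC#N>>C[C:8]1(C)[C:7](C(=O)C(F)(F)F)=[N:1][S:4][N:2]1CC#N`

Two bonds form, C7-C8 and S4-N2. C8-N2 drops to a single bond, and C7-N1 is drawn double on the product side. The product holds a five-membered ring with sulfur and two nitrogens in it.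

As drawn, from left to right, this step is a 1,3-dipolar cycloaddition of a nitrile sulfide to an imine. This way round is computed here as a rival to the other one; whether partners of these two kinds take it in an experiment is not said here.

Three things are open. How high is the saddle point? From which starting point is that height counted? And what happens to the height when the same structures go to other levels of theory?

Height needs a convention: unless something else is named, an energy here is an electronic energy at ωB97M-V/def2-TZVP on geometries from B3LYP-D3(BJ)/def2-SVP in the gas phase, and a barrier is counted from the separated molecules. On that footing the step has a 13.5 kcal/mol barrier in electronic energy above the separated molecules at ωB97M-V/def2-TZVP//B3LYP-D3(BJ)/def2-SVP in the gas phase.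

The same saddle point also has a 21.7 kcal/mol barrier in electronic energy above the complex of the two partners at ωB97M-V/def2-TZVP//B3LYP-D3(BJ)/def2-SVP in the gas phase.

How far apart do the two zeros lie at the level that produced the geometries? Counted from the complex of the two partners the barrier in electronic energy at B3LYP-D3(BJ)/def2-SVP in the gas phase is 11.6 kcal/mol higher than counted from the separated molecules. One caution: in a basis of this size each partner borrows the other's basis functions once the two are close, which lowers the complex and the transition state by a few kcal/mol against the separated molecules (basis-set superposition).

Now back to the separated molecules as the zero, and on to the second variable. What does each level make of the same structures? Keeping the structures of the saddle point and of the minima on both sides as B3LYP-D3(BJ)/def2-SVP gave them, the barrier in electronic energy above the separated molecules in the gas phase is 8.4 kcal/mol at B3LYP-D3(BJ)/def2-SVP, 15.3 kcal/mol at ωB97X-D/6-311+G(d,p), 12.9 kcal/mol at ωB97X-D/def2-SVP, 17.1 kcal/mol at ωB97X-D/def2-TZVP and 13.5 kcal/mol at ωB97M-V/def2-TZVP.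

Each of these can also be set against the level that made the geometries. For the diffuse basis, in electronic energy in the gas phase, the change from B3LYP-D3(BJ)/def2-SVP to ωB97X-D/6-311+G(d,p)//B3LYP-D3(BJ)/def2-SVP raises the barrier, counted from the separated molecules, by 6.9 kcal/mol. For the small basis, in electronic energy in the gas phase, the change from B3LYP-D3(BJ)/def2-SVP to ωB97X-D/def2-SVP//B3LYP-D3(BJ)/def2-SVP raises the barrier, counted from the separated molecules, by 4.5 kcal/mol. For the large basis, in electronic energy in the gas phase, the change from B3LYP-D3(BJ)/def2-SVP to ωB97X-D/def2-TZVP//B3LYP-D3(BJ)/def2-SVP raises the barrier, counted from the separated molecules, by 8.7 kcal/mol.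

Where does the step lead once both new bonds stand?

The step has a reaction energy of -20.2 kcal/mol in electronic energy between the minima at the two ends of the path at B3LYP-D3(BJ)/def2-SVP in the gas phase.

The path shows a reaction energy of -34.2 kcal/mol in electronic energy between the minima at the two ends of the path at ωB97M-V/def2-TZVP//B3LYP-D3(BJ)/def2-SVP in the gas phase.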